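`C/C=[C:6](O)\[C:5]([OH:8])=[CH:2]/N`

Let us start with the bonds. C6-C2 forms and C5-C6 breaks, and that pair of events is the heart of this step. Look at the reactant, `C/C=[C:6](O)\[C:5]([OH:8])=[CH:2]/N`. C6 carries a hydroxyl group and is bonded to C5. C5 bears the hydroxyl oxygen O8 and is drawn with a double bond to C2, the carbon that holds the amino group. Now look at the product, `[H]/[O+:8]=[C-:5]/[CH:2](N)/[C:6](O)=C\C`. What has happened to C6? It has left C5 and sits on the neighbouring carbon C2, taking its hydroxyl group and its ethylidene tail along. C2 now has four single bonds as drawn. C5 is left with two neighbours only, C2 and O8, and the drawing now gives it a double bond to O8 and a negative formal charge beside a positive one on O8.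

What does the saddle point look like? The migrating carbon has to be in touch with both its old and its new partner, so C6, C5 and C2 form a three-membered ring of reacting atoms at the transition state. O8 stands outside that ring, attached to C5.

You now have the step in your head. Before any energy, fix the convention: the level is B3LYP-D3(BJ)/def2-SVP in the gas phase and the energies are given in electronic energy, unless something else is named; a barrier is counted from the minimum at the reactant end of the path. The saddle point and the minima on both sides of it were optimised there, and each further level is a single point on those geometries.

Here are the questions for today. How high is the barrier of this migration? And what happens to the number when you hand the same geometries to another level?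

Take the shifts one level after another. You begin by leaving the dispersion correction off: in electronic energy in the gas phase, the change from B3LYP-D3(BJ)/def2-SVP to B3LYP/def2-SVP//B3LYP-D3(BJ)/def2-SVP moves the barrier, counted from the minimum at the reactant end of the path, by 0.1 kcal/mol, which counts as about the same. Next you change both the functional and the basis set: in electronic energy in the gas phase, the change from B3LYP-D3(BJ)/def2-SVP to M06-2X/def2-TZVP//B3LYP-D3(BJ)/def2-SVP lowers the barrier, counted from the minimum at the reactant end of the path, by 1.8 kcal/mol. Then comes the third of the other levels: in electronic energy in the gas phase, the change from B3LYP-D3(BJ)/def2-SVP to ωB97M-V/def2-TZVP//B3LYP-D3(BJ)/def2-SVP lowers the barrier, counted from the minimum at the reactant end of the path, by 3.2 kcal/mol.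

Now you are ready for the barriers themselves, in the same order of levels. For the move of C6 onto C2, with the saddle point and the minima on both sides kept as optimised at B3LYP-D3(BJ)/def2-SVP, the barrier in electronic energy above the minimum at the reactant end of the path in the gas phase comes to 59.8 kcal/mol at B3LYP-D3(BJ)/def2-SVP, 60.0 kcal/mol at B3LYP/def2-SVP, 58.0 kcal/mol at M06-2X/def2-TZVP and 56.7 kcal/mol at ωB97M-V/def2-TZVP.

And where does the path end? For the product minimum you find a reaction energy in electronic energy between the minima at the two ends of the path at B3LYP-D3(BJ)/def2-SVP in the gas phase that comes to 51.6 kcal/mol. With the dispersion correction left off, the same step has a reaction energy in electronic energy between the minima at the two ends of the path at B3LYP/def2-SVP//B3LYP-D3(BJ)/def2-SVP in the gas phase that comes to 52.0 kcal/mol. The next level yields a reaction energy in electronic energy between the minima at the two ends of the path at M06-2X/def2-TZVP//B3LYP-D3(BJ)/def2-SVP in the gas phase that comes to 49.2 kcal/mol. The final level of the series returns a reaction energy in electronic energy between the minima at the two ends of the path at ωB97M-V/def2-TZVP//B3LYP-D3(BJ)/def2-SVP in the gas phase that comes to 45.7 kcal/mol.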